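The step reads `c1n(cc(/[CH:10]=[N:2]/c2ccc(cc2)F)c1)N(C)c1ccncc1.[CH:4](=[CH:1]\C)/[N:6]1[C@H]([C:9]([OH:7])=O)CCC1>>C1/[N+:6]([C@@H](CC1)[C:9]([O-:7])=O)=[CH:4]\[C@@H:1](C)[C@@H:10]([NH:2]c1ccc(F)cc1)c1cn(cc1)N(C)c1ccncc1`. In the substrate, C10 is double-bonded to N2 and is attached to a carbon of a pyrrole ring, whose ring nitrogen carries a further nitrogen bearing a methyl group and a pyridine ring. N2 bears a fluorophenyl ring. In the propanal proline enamine, C1 carries a methyl group and is double-bonded to C4, and C4 is attached to N6, the nitrogen of a pyrrolidine ring. The ring carbon next to N6 bears the carboxylic acid group, with H7 on O7. Comparing the two sides, C10-C1 forms, N2-H7 forms and H7-O7 breaks. C4-C1 turns into a single bond, C10-N2 becomes single, and N6-C4 becomes a double bond. The product has a formal positive charge on N6 and a formal negative charge on O7. The step is an addition of a proline enamine to an imine. How high is the barrier of this step, and how does its number vary with the kind of energy and with the zero of the count? As for the energies, gas-phase electronic energy is meant, counted from the separated molecules, unless noted. OrbMol v2 (a neural network potential) yielded both energies and geometries. The calculation finds a barrier of 5.5 kcal/mol in electronic energy above the separated molecules. What happens when the bare electronic energy gives way to free energy? Free energy (298 K, 1 atm, Grimme's treatment of low modes) in place of electronic energy raises the barrier from the isolated molecules by 16.8 kcal/mol. The step then carries a barrier of 22.3 kcal/mol in free energy above the separated molecules. In the treatment of low modes after Grimme, the entropy of each vibration lies between that of a harmonic oscillator and that of a free rotor, the softer vibrations lying closer to the rotor, while zero-point energy and enthalpy stay harmonic. From where is the barrier counted? Two partners offer two zeros. Counting from the partners' complex instead of the isolated molecules adds 12.0 kcal/mol to the electronic barrier. The saddle point of the step stands at a barrier of 17.5 kcal/mol in electronic energy above the complex of the two partners. Beside it stands a barrier of 19.2 kcal/mol in free energy above the complex of both partners. The step has a reaction energy of 1.5 kcal/mol in electronic energy between the path's two minima (from the complex, not from the separate molecules). A single starting conformer stands behind the barrier. The potential was fitted to ωB97M-V in def2-TZVPD. To match DFT on like steps, the energy of the saddle point was lowered by three tenths of a kcal/mol. Electronic energies include no zero-point energy, while a hydrogen moves in this step.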